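Notes to self on the nitrone plus vinyl acetate cycloaddition.

Start from the drawings. The first partner is `CC(=O)/[CH:2]=[N+:7](/C)[O-:4]`. C2 carries an acetyl group and one hydrogen, and it is doubly bonded to N7. N7 carries a methyl group and the formal positive charge, and it is singly bonded to O4, which holds the formal negative charge. The three reacting atoms of this partner are C2, N7 and O4. The second partner is `CC(=O)O[CH:5]=[CH2:6]`. C5 is the alkene carbon that bears the acetoxy group through oxygen, and C6 is the unsubstituted methylene end.

The product is `CC(=O)O[C@H:5]1[C@H:2](C(C)=O)[N:7](C)[O:4][CH2:6]1`, a saturated ring of five atoms in which nitrogen and oxygen are neighbours. Going round it: C5, C2, N7, O4, C6, and back to C5. The acetoxy group on C5 and the acetyl group on C2 end up on adjacent ring carbons, and the methylene end is attached to oxygen.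

Bond bookkeeping. C2-C5 forms. O4-C6 forms. C2-N7 drops to a single bond, and C5-C6 drops to a single bond. In the product neither N7 nor O4 has a formal charge. At the transition state the reacting atoms form a ring of five atoms, and the arrangement is endo, with the carbonyl of the acetyl group on C2 s-cis to the C2-N7 bond.

Questions to carry along the path. How many stages does the path have? Where on it does the transition state lie? Where does each of the two new bonds reach the midpoint of its change? How high is the barrier?

Conventions, once: by bond order is meant the Wiberg bond order in the IAO basis, and barriers are counted from the complex of the two partners; unless something else is named they are given in electronic energy, in the gas phase, at B3LYP-D3(BJ)/def2-SVP.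

On the number of stages, the path has a single stage.

Now walk the path from the reactant end, watching the two gaps between the partners, carbon to carbon and oxygen to carbon. 4% into the stretch of the path in which the bonds change, the electronic energy at B3LYP-D3(BJ)/def2-SVP in the gas phase stands at 4.8 kcal/mol above the complex of the two partners; C2-C5 is 2.67 Å long (bond order 0.06), O4-C6 is 2.43 Å long (0.08).

Next thing to look for is the top of the profile. In the calculation, the transition state comes at 51% of the stretch of the path in which the bonds change, and judged by how far the bond changes have come, the transition state is central. Same two gaps again at that place. 51% into the stretch of the path in which the bonds change, the electronic energy at B3LYP-D3(BJ)/def2-SVP in the gas phase stands at 15.8 kcal/mol above the complex of the two partners; C2-C5 is 2.18 Å long (bond order 0.38), O4-C6 is 1.97 Å long (0.44).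

For the barrier itself, the geometry level yields a barrier of 15.8 kcal/mol in electronic energy above the complex of the two partners at B3LYP-D3(BJ)/def2-SVP in the gas phase. The single-point energy on the same geometries comes out as a barrier of 17.8 kcal/mol in electronic energy above the complex of the two partners at ωB97M-V/def2-TZVP//B3LYP-D3(BJ)/def2-SVP in the gas phase.

Then the midpoints of the two new bonds. For the carbon-carbon one, C2-C5 reaches half of its change at 58% of the stretch of the path in which the bonds change. For the oxygen-carbon one, O4-C6 reaches half of its change at 54% of that stretch.

Finally the product end of the stretch, where the thing to check is what lengths and bond orders the two ring-closing contacts have and where the energy stands relative to the starting complex. 95% into the stretch of the path in which the bonds change, the electronic energy at B3LYP-D3(BJ)/def2-SVP in the gas phase stands at 10.4 kcal/mol below the complex of the two partners; C2-C5 is 1.70 Å long (bond order 0.86), O4-C6 is 1.54 Å long (0.89).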